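Which bonds change in this step, and what margin do I keep on its barrier?

Let us begin with the drawing: `C/[N:4]=[C:7](\c1ccc([N+](=O)[O-])cc1)[N:5]=[N+:8]=[N-:1]>>C[n:4]1[c:7](-c2ccc([N+](=O)[O-])cc2)[n:5][n:8][n:1]1`. As drawn, from left to right, this step is an azide-tetrazole ring closure.

On the left stands an open chain. N4 bears a methyl group and is drawn with a double bond to C7. C7 carries two further groups: a benzene ring with a nitro group para to the point of attachment, and the azide group, joined through N5. That azide group is a run of three nitrogens, N5, N8 and N1, with a formal plus charge on N8 and a formal minus charge on N1. Along the chain, C7, N5 and N8 lie between N4 and N1, the two atoms that must meet.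

On the right, the new bond N4-N1 forms, and that closes the chain on itself. The product is a five-membered ring of one carbon and four nitrogens. No bond breaks as drawn. Written with alternating single and double bonds, the ring shows that N4-C7 and N5-N8 each drop to a single bond and C7-N5 rises to a double bond. The formal charges on N8 and N1 are absent from the product as drawn. N4 is now bonded to its methyl group, C7 and N1, and the nitrophenyl group on C7 stands on the ring atom next to it.

All barriers rest on electronic energies from B3LYP-D3(BJ)/def2-SVP; every structure stays as optimised in the gas phase; a solvent model changes the energy alone; as its zero a barrier has the reactant at its lowest located minimum. In the gas phase this step's barrier is 13.2 kcal/mol; in a conductor-like polarizable continuum model of toluene it is 13.0 kcal/mol; the shift with the change of medium is -0.2 kcal/mol. Among the steps counted for the class, 414 in all, the shifts centre on a median of -0.6 kcal/mol, with eight of ten inside -0.9 kcal/mol to -0.2 kcal/mol; this step, itself counted, lies at the upper edge of that span. With a further step of the class in view, its barrier in the gas phase less 0.6 kcal/mol stands for the one in the conductor-like model of toluene, plus or minus 0.4 kcal/mol, the farthest that the span runs from its median; the margin is as wide as the shift scatters in the class and says nothing of a model's accuracy; with 0.4 kcal/mol of margin on 0.6 kcal/mol, eight cases of ten share the sign of the shift, while its size runs from -0.9 kcal/mol to -0.2 kcal/mol. Carried out on this step, the rule gives 13.2 kcal/mol less 0.6 kcal/mol, that is 12.6 kcal/mol, beside 13.0 kcal/mol computed in the conductor-like model of toluene; the two lie 0.4 kcal/mol apart, inside the margin; the barrier in the gas phase, left as it is, lies 0.2 kcal/mol from the value computed in the conductor-like model of toluene: nearer than the rule's estimate.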